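`F[C:8]F.CCC(=O)[C:9](C)=[CH2:5]>>CCC(=O)[C@:9]1(C)[C:8](F)(F)[CH2:5]1`

`F[C:8]F.C[C:9](C1CCC1)=[CH2:5]>>C[C@@:9]1(C2CCC2)[C:8](F)(F)[CH2:5]1`

One class holds both reactions shown: taken from left to right as drawn, either one is an addition of a singlet carbene to an alkene (cyclopropanation).

Difluorocarbene, `F[C:8]F`, stands on the left-hand side of both reactions: a single carbon, C8, carrying two fluorines. Beside it stands an alkene in each case, with a methylene end, C5, double-bonded to C9, and a methyl group on C9. In the propanoyl member this alkene is `[CH2:5]=[C:9](C)C(=O)CC`, and in the cyclobutyl member it is `[CH2:5]=[C:9](C)C1CCC1`. The right-hand side of each reaction is one molecule: `CCC(=O)[C@@:9]1(C)[CH2:5][C:8]1(F)F` for the propanoyl member and `C[C@:9]1(C2CCC2)[CH2:5][C:8]1(F)F` for the cyclobutyl member. Each of these molecules holds a three-membered ring. In both members two bonds form, C8-C5 and C8-C9, and the ring consists of C5, C8 and C9. C5-C9 drops to a single bond, and the two atoms stay joined. The one group that is changed is the group on C9. In the propanoyl member it is a propanoyl group, joined to C9 through its carbonyl carbon; in the cyclobutyl member it is a cyclobutyl group, joined to C9 through a ring carbon. On the left-hand side it sits on the alkene carbon C9, and on the right-hand side on the ring atom C9: on both sides, directly on an atom whose bonds change.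

For both members the reaction energy is taken between the separate, relaxed molecules of the two sides, right-hand side less left-hand side; two reaction energies within 1.0 kcal/mol of each other are too close to call; otherwise the more negative one is named as the lower; the four reaction energies are computed at B3LYP-D3(BJ)/def2-SVP for the gas phase; neither kind of energy has structures of its own: structures and harmonic frequencies are those of B3LYP-D3(BJ)/def2-SVP; free energy is meant at 298.15 K, with each molecule as an ideal gas at 1 atm; where two molecules become one, the free motion of two is traded for vibration in one, and the entropy so lost puts the reaction energy in free energy above the electronic one.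

Taken in electronic energy, the reaction energy is -54.2 kcal/mol in the propanoyl member's case and -55.5 kcal/mol in the cyclobutyl member's; the difference comes to 1.3 kcal/mol, and the lower value belongs to the cyclobutyl member.

The propanoyl member's reaction energy in free energy amounts to -37.7 kcal/mol, the cyclobutyl member's to -38.8 kcal/mol; the cyclobutyl member's reaction energy is the lower of the two, by 1.1 kcal/mol.

Subtracting the propanoyl member's reaction energy from the cyclobutyl member's gives the energy of a formal exchange: the cyclobutyl member's reaction forwards, the propanoyl member's backwards.

On going from electronic energy to free energy the reaction energy of the propanoyl member shifts by +16.5 kcal/mol, the one of the cyclobutyl member by +16.7 kcal/mol; the difference was -1.3 kcal/mol and becomes -1.1 kcal/mol: a change of 0.2 kcal/mol.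

The count for this class covers 108 pairs built from 79 reactions: 0.3 kcal/mol is the median size of a difference's change, 16.6 kcal/mol that of a reaction energy's shift; in eight pairs out of ten the change is 0.6 kcal/mol or less; a lower member is named in electronic energy in 67 pairs; in free energy that member stays lower in 61, gives way in none, and the call is too close in 6; the pairs counted for the class include this pair.

In the case of one more pair from this class, the difference in free energy can be put equal to the one in electronic energy, a rule that is off by 0.6 kcal/mol or less eight times out of ten; of the 67 ranked pairs the ranking survives in 61; for a single reaction energy the median shift is 16.6 kcal/mol: at least twice a difference's 0.3 kcal/mol; what is measured is the change of the kind of energy, not the error of the harmonic treatment.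

For this pair the rule is off by 0.2 kcal/mol, a miss within the 0.6 kcal/mol that covers eight pairs in ten; the ranking is the same both times: the cyclobutyl member lies lower in electronic energy and in free energy.

How often such an estimate holds was counted on some computed cases of the class; for further cases it may hold less often.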